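Which bonds have to be made and broken in `CC(=O)[N-:1][N+:5](C)=[CH2:4].COC[CH:8]=[CH2:6]>>COC[C@H:8]1[CH2:4][N:5](C)[N:1](C(C)=O)[CH2:6]1`?

Two bonds form here, C4-C8 and N1-C6, while C4-N5 drops to a single bond and C8-C6 drops to a single bond. As drawn, from left to right, this step is a 1,3-dipolar cycloaddition of an azomethine imine to an alkene. Let us take the two molecules in turn. The azomethine imine `[CH2:4]=[N+:5](C)[N-:1]C(C)=O` is an open chain running from C4 through N5 to N1. N5 carries a formal positive charge, a methyl group and the double bond to C4, which is a methylene end. N1 carries a formal negative charge and an acetyl group, attached through its carbonyl carbon. The alkene `[CH2:6]=[CH:8]COC` is a terminal one: C6 is its methylene end, and C8 carries one hydrogen and a methoxymethyl group. The product `COC[C@H:8]1[CH2:4][N:5](C)[N:1](C(C)=O)[CH2:6]1` is a neutral five-membered ring in which N1 and N5 are bonded to each other, C4, C8 and C6 are its three carbons, and C8 is a stereocentre as drawn.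

A barrier is counted from the separated molecules; the geometries are those optimised in the gas phase, and a solvent model enters by single-point energies on them; every barrier here is an electronic energy at B3LYP-D3(BJ)/def2-SVP. In the gas phase this step's barrier is 6.3 kcal/mol; in a conductor-like polarizable continuum model of acetonitrile it is 8.0 kcal/mol: the change of medium shifts the barrier by +1.7 kcal/mol. Taking the 221 counted steps of the class together, the shifts centre on a median of +3.0 kcal/mol, with eight of ten inside +1.4 kcal/mol to +5.1 kcal/mol; this step, itself counted, lies within that span. As for a further step of this class, add 3.0 kcal/mol to the value in the gas phase, and the result estimates that step's barrier in the conductor-like model of acetonitrile, plus or minus 2.1 kcal/mol, the farthest that the span runs from its median; that margin is on the change of medium alone; more than half of the median shift is margin here (2.1 kcal/mol of 3.0 kcal/mol): the direction carries to a further step, the size much less so. Taking this step as the case, 6.3 kcal/mol plus 3.0 kcal/mol is 9.3 kcal/mol; the barrier computed in the conductor-like model of acetonitrile is 8.0 kcal/mol, so that 1.3 kcal/mol lies between the two, inside the margin; the barrier in the gas phase, left as it is, lies 1.7 kcal/mol from the value computed in the conductor-like model of acetonitrile.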